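The step is drawn as `CN[C:1](=O)[C:3](=[O:8])[CH2:5]O>>[O+:8]#[C-:3].CN[C:1](=O)[CH2:5]O`, a chain in which a ketone carbon, C3, stands between an amide carbonyl carbon, C1, and a methylene carbon, C5. In this step a carbon-carbon bond forms, two carbon-carbon bonds break and a carbon-oxygen double bond becomes a triple bond; the steps of its class, steps that start from one molecule, taken from two public data sets and computed anew, all share this pattern of bonds between the same elements. The sorting looks at the changing bonds and at which of them share an atom, at nothing beyond in the molecule; the members hold up to 10 non-hydrogen atoms. The reactant is one open-chain molecule with eight non-hydrogen atoms. C1 carries the amide oxygen and a nitrogen, and that nitrogen bears a methyl group and one hydrogen. C3 carries O8 as its ketone oxygen and bears no hydrogen. C5 carries two hydrogens and a hydroxyl group. C3 has two carbon neighbours, C1 and C5, and the bonds to both are lost in this one step: C1-C3 breaks and C5-C3 breaks. The new bond is C5-C1, which joins the methylene carbon directly to the amide carbonyl carbon. At the saddle point C1, C3 and C5 form a ring of three atoms, and O8 lies outside it. The products are carbon monoxide, `[C-:3]#[O+:8]`, and the amide `CNC(=O)CO`. In carbon monoxide O8 is the sole neighbour of C3, C3-O8 is drawn as a triple bond, and the drawing places a formal negative charge on C3 and a formal positive charge on O8. One level throughout, B3LYP-D3(BJ)/def2-SVP, geometries and harmonic frequencies included; 298.15 K, an ideal gas at 1 atm; in this class one molecule passes through the saddle point; each barrier is taken from the minimum at the reactant end of the path. From electronic to Gibbs free energy a barrier adds three changes: zero-point energy, thermal enthalpy, and entropy times minus the temperature. This step's barrier goes from 69.0 kcal/mol in electronic energy to 65.9 kcal/mol in free energy: by -3.1 kcal/mol. 36 steps counted for the class: a median correction of -3.1 kcal/mol, four in five between -4.4 kcal/mol and -2.2 kcal/mol; this step's correction lies inside that range. A margin of 1.3 kcal/mol around the electronic barrier less 3.1 kcal/mol took in at least four in five of these steps: keep it for a further step. Here: 69.0 kcal/mol less 3.1 kcal/mol leaves 65.9 kcal/mol, against 65.9 kcal/mol computed: 0.0 kcal/mol apart, inside the margin.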